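`C[C:8]1=[CH:4]C[CH:6]=[CH:1]1.N#C[C:3]#[CH:9]>>C[C:8]1=[CH:1][C@H:6]2C[C@@H:4]1[CH:9]=[C:3]2C#N`

`N#C[C:8]1=[CH:4]C[CH:6]=[CH:1]1.N#C[C:3]#[CH:9]>>N#C[C:8]1=[CH:1][C@@H:6]2C[C@H:4]1[CH:9]=[C:3]2C#N`

The two reactions drawn here belong to one class: read from left to right, each is a Diels-Alder reaction with an alkyne as the dienophile.

The single change between the two structures is the group on C8: a methyl group in the methyl member, a cyano group in the cyano member. Each diene is a cyclopentadiene, a five-membered ring of C8, C4, C6, C1 and one unlabelled methylene carbon that links C4 to C6; its double bonds are C4-C8 and C1-C6, joined through the single bond C8-C1. The dienophile in both members is the same molecule, an alkyne whose triple bond C9-C3 carries a cyano group on C3 and a hydrogen on C9. Two bonds form, C4-C9 and C6-C3, and no bond breaks outright. C4-C8 and C1-C6 drop to single bonds, C8-C1 rises to a double bond, and C9-C3 drops to a double bond. C8 is an inner carbon of the diene: it takes part in neither new bond, and it stands next to C4, an end of the new bond C4-C9. Each product is a bicyclic diene in which the methylene carbon bridges C4 and C6, which are also linked through C8 and C1 and through C9 and C3. The varied group stands on the double bond C8-C1, and the cyano group of the dienophile stands on C3.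

One set of geometries, from B3LYP-D3(BJ)/def2-SVP, serves both levels; which barrier is the lower is said only for gaps over 1.0 kcal/mol; a barrier means, for both members, the height above the separated molecules; electronic energy and the gas phase apply to every barrier here. At M06-2X/def2-TZVP the barrier is 15.5 kcal/mol for the methyl member and 17.2 kcal/mol for the cyano member; the gap is 1.7 kcal/mol, and the lower barrier is the methyl member's. At ωB97M-V/def2-TZVP, the methyl member has a barrier of 15.7 kcal/mol and the cyano member one of 17.5 kcal/mol: the two lie 1.8 kcal/mol apart, and the methyl member has the lower barrier. The change from M06-2X/def2-TZVP to ωB97M-V/def2-TZVP moves the methyl member's barrier by +0.2 kcal/mol and the cyano member's by +0.3 kcal/mol; the cyano member's barrier less the methyl member's makes a gap of +1.7 kcal/mol before the change and of +1.8 kcal/mol after, a move of 0.1 kcal/mol. Over 67 counted pairs, made of 89 reactions of this class, the median size of a barrier's move is 0.3 kcal/mol, that of a gap's move 0.2 kcal/mol; 0.3 kcal/mol or less is the move of eight gaps in ten; 41 of the pairs have a gap that is called at M06-2X/def2-TZVP: at ωB97M-V/def2-TZVP the order is kept in 39 of these, turned round in none and too close to call in 2; this pair is one of those counted. As for a further pair of this class, carry the gap over from M06-2X/def2-TZVP to ωB97M-V/def2-TZVP unchanged and allow 0.3 kcal/mol, which covers eight cases of ten; a single barrier moves further, though by less than twice as much: 0.3 kcal/mol in the median against 0.2 kcal/mol; these numbers leave aside how near either level comes to the truth. This pair's gap moves by 0.1 kcal/mol, within the allowance of 0.3 kcal/mol; and the order stands: the lower barrier is the methyl member's at M06-2X/def2-TZVP and at ωB97M-V/def2-TZVP.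

How often such an estimate holds was counted on some computed cases of the class; for further cases it may hold less often.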